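I look at the groups first. In `C[c:8]1nc[cH:1][n:4][n:3]1.Br[C:9]#[CH:6]>>C[c:8]1nc[cH:1][cH:6][c:9]1Br.[N:4]#[N:3]` a methyl group sits on C8 and a hydrogen sits on C1. On the other molecule, bromine sits on C9 and hydrogen sits on C6. C8 is bonded to N3, C1 is bonded to N4, and N3 and N4 are bonded to each other. Partner A is `C[c:8]1nc[cH:1][n:4][n:3]1`, which bears C1, N3, N4 and C8, and partner B is `[CH:6]#[C:9]Br`, which bears C6 and C9.

Now the bonds. Two bonds form: C8-C9 and C1-C6. Two bonds break: C8-N3 and N4-C1. That frees N3 and N4 as dinitrogen. The new ring carries methyl on C8 and bromine on C9, and these two atoms are neighbours. The step drawn here, read from left to right, is a Diels-Alder reaction of a triazine or pyridazine with an alkyne in which dinitrogen leaves in the same kinetic step. From the saddle point the path followed at this level leads down to the aromatic ring and dinitrogen and passes the bicyclic adduct's geometry without stopping at a minimum.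

The charges are IAO charges and the bond orders are of Wiberg's kind, in the IAO basis, at B3LYP-D3(BJ)/def2-SVP. I have my questions. How long are the four bonds at the saddle point? How far has each one come? Where does the saddle point lie between the two ends? How high is it?

Lengths first. The optimised structure has C8-C9 at 2.35 Å and C1-C6 at 2.10 Å and C8-N3 at 1.38 Å and N4-C1 at 1.38 Å at the transition state. The reactant end has C8-N3 at 1.34 Å at the reactant end of the path and N4-C1 at 1.33 Å. The product end has C8-C9 at 1.41 Å at the product end of the path and C1-C6 at 1.40 Å.

I turn to the bond orders. The bond order of C1-C6 at the transition state, 0.37, is larger than that of C8-C9, 0.27. The bond order of C8-N3 at the transition state, 1.23, and that of N4-C1, 1.25, are about the same. What about the bond between the two nitrogens and the bond between the two alkyne carbons? The saddle point carries an N3-N4 bond order of 1.61 at the transition state and a C9-C6 bond order of 2.44.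

How far has each reacting bond come? C8-C9 has covered 20% of the way to its product bond order, and C1-C6 has covered 26% of the way to its product bond order. C8-N3 has covered 14% of the way to its product bond order, and N4-C1 has covered 17% of the way to its product bond order. On average the four forming and breaking bonds stand at 19% of their change in bond order, and the transition state is early.

Do the new bonds or the old ones move in front? Along the path C1-C6 changes before N4-C1, and along the path C8-C9 changes before C8-N3. Along the path N4-C1 and C8-N3 change together. The path runs in two stages through a single transition state, with no minimum between them.

Now the energies. Energies are given in free energy (low modes after Grimme, 1 atm) at B3LYP-D3(BJ)/def2-TZVP//B3LYP-D3(BJ)/def2-SVP in the gas phase and a barrier is counted from the separated molecules, unless something else is named. Which partner gives electrons? For the orbitals, the gap from the HOMO of partner A to the LUMO of partner B at B3LYP-D3(BJ)/def2-SVP, 6.4 eV, is larger than the gap from the HOMO of partner B to the LUMO of partner A at B3LYP-D3(BJ)/def2-SVP, 5.3 eV. The saddle point holds a net charge of 0.01 e on partner A at the transition state and a net charge of -0.01 e on partner B at the transition state.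

What does it cost to bend each partner into shape? The electronic distortion energy of partner B at B3LYP-D3(BJ)/def2-SVP in the gas phase, 15.5 kcal/mol, is smaller than that of partner A, 18.5 kcal/mol. What do the two bent partners get back from each other? The calculation gives an electronic interaction energy of -13.3 kcal/mol between the two distorted partners at the transition state at B3LYP-D3(BJ)/def2-SVP in the gas phase.

How high is the saddle point, then? The climb comes out as a barrier of 36.2 kcal/mol in free energy (low modes after Grimme, 1 atm) above the separated molecules at B3LYP-D3(BJ)/def2-TZVP//B3LYP-D3(BJ)/def2-SVP in the gas phase. Electronic energy alone gives a barrier of 20.8 kcal/mol in electronic energy above the separated molecules at B3LYP-D3(BJ)/def2-SVP in the gas phase.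

Where does the step end? It closes with a reaction energy of -102.0 kcal/mol in free energy (low modes after Grimme, 1 atm) between the separate, relaxed molecules of the two sides at B3LYP-D3(BJ)/def2-TZVP//B3LYP-D3(BJ)/def2-SVP in the gas phase.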